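`C/[N:5]=[C:7](\c1cccnc1)[N:6]=[N+:8]=[N-:9]>>C[n:5]1[c:7](-c2cccnc2)[n:6][n:8][n:9]1`

`C/[N:5]=[C:7](\C(F)(F)F)[N:6]=[N+:8]=[N-:9]>>C[n:5]1[c:7](C(F)(F)F)[n:6][n:8][n:9]1`

Each of the two reactions drawn here, read from left to right, is an azide-tetrazole ring closure.

The 3-pyridyl member and the trifluoromethyl member share one reacting chain. In each reactant, a methyl group stands on N5, N5 is drawn doubly bonded to C7, and C7 carries N6, the inner nitrogen of the azide unit N6, N8 and N9. N8 bears a formal positive charge and the terminal N9 a formal negative charge. Each reactant is an open-chain imidoyl azide. In both reactions one bond forms, N5-N9, and no bond breaks as drawn. The new bond closes a five-membered ring of N5, C7, N6, N8 and N9, with four nitrogen atoms and one carbon atom, and the formal charges of the azide unit are absent from the drawn product. The one group that differs is the substituent on C7: a 3-pyridyl group in the 3-pyridyl member, a trifluoromethyl group in the trifluoromethyl member. C7 forms no new bond and loses none as drawn. It stands next to N5, one end of the new bond, and the varied group is attached to it, outside the ring. The products are tetrazoles, each with the methyl group on N5 and the varied group on C7.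

Electronic energy and the gas phase hold for every barrier here; each structure is the one optimised at B3LYP-D3(BJ)/def2-SVP, whatever the level of its energy; either member's barrier starts from the reactant at its lowest located minimum; which barrier is the lower is said only for gaps over 1.0 kcal/mol. At B3LYP/def2-SVP one finds a barrier of 13.6 kcal/mol for the 3-pyridyl member and of 15.3 kcal/mol for the trifluoromethyl member; the gap is 1.7 kcal/mol, and the lower barrier is the 3-pyridyl member's. The barriers at B3LYP-D3(BJ)/def2-SVP are 13.0 kcal/mol for the 3-pyridyl member and 14.6 kcal/mol for the trifluoromethyl member; between the two lies a gap of 1.6 kcal/mol, the 3-pyridyl member being the lower. With the change of level the 3-pyridyl member's barrier moves by -0.6 kcal/mol and the trifluoromethyl member's by -0.7 kcal/mol; taken as the trifluoromethyl member's barrier less the 3-pyridyl member's, the gap is +1.7 kcal/mol at B3LYP/def2-SVP and +1.6 kcal/mol at B3LYP-D3(BJ)/def2-SVP, a move of 0.1 kcal/mol. Among 424 counted pairs that 368 reactions of the class form, a barrier's move has a median size of 0.6 kcal/mol, a gap's move one of 0.1 kcal/mol, and eight of ten gaps move by no more than 0.1 kcal/mol; of the 86 pairs whose gap is called at B3LYP/def2-SVP, the order is kept at B3LYP-D3(BJ)/def2-SVP by 79, turned round by none and too close to call for 7; the count holds this pair too. As for a further pair of this class, the estimate of the gap at B3LYP-D3(BJ)/def2-SVP is the gap at B3LYP/def2-SVP, to within 0.1 kcal/mol in eight cases of ten; a single barrier is another matter: its median move, 0.6 kcal/mol, is at least twice the gap's, 0.1 kcal/mol; these numbers are on the change of level alone, not on how true either level is. With 0.1 kcal/mol, the move of this pair's gap lies within the 0.1 kcal/mol that eight of ten keep; the order of the two holds, with the 3-pyridyl member the lower at B3LYP/def2-SVP as at B3LYP-D3(BJ)/def2-SVP.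

How often such an estimate holds was counted on some computed cases of the class; for further cases it may hold less often.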